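Student: When someone quotes the barrier for this ring closure, which number do they mean?

Tutor: Start with the drawn structures. One partner is `[CH2:7]=[O+:5][O-:9]`, a three-atom chain with a methylene end at C7, a formally positive O5 in the middle and a formally negative O9 at the other end. The other is `O=C[C:1](Br)=[CH2:3]`, whose alkene carbon C1 carries a bromine and an aldehyde group, while C3 is a plain methylene end. The bonds C7-C1 and O9-C3 form, and `O=C[C:1]1(Br)[CH2:7][O:5][O:9][CH2:3]1` is a five-membered ring in which O5 and O9 stay joined.

The forecaster reasoned that such a three-atom partner should add readily even to plain alkenes. It thought that the aldehyde group and the bromine on C1 would help the electronic matching with C7, and that making a quaternary carbon at C1 would cost something on the way up. For the reaction energy, the forecaster argued that trading two pi bonds for two sigma bonds should release energy, and that the peroxide link and the quaternary carbon would take a part of it back.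

Now the convention: energies are given in electronic energy at ωB97M-V/def2-TZVP//B3LYP-D3(BJ)/def2-SVP in the gas phase, unless something else is named, and a barrier is counted from the separated molecules. For the exo saddle point, with the aldehyde carbonyl s-cis to the reacting double bond beside it, the calculation gives a barrier of -5.7 kcal/mol in electronic energy above the separated molecules at ωB97M-V/def2-TZVP//B3LYP-D3(BJ)/def2-SVP in the gas phase. On that height, the blind forecast of 9.0 kcal/mol for the barrier in electronic energy above the separated molecules at ωB97M-V/def2-TZVP//B3LYP-D3(BJ)/def2-SVP in the gas phase came out 14.7 kcal/mol too high. The product side comes out with a -67.2 kcal/mol reaction energy in electronic energy between the separate, relaxed molecules of the two sides at ωB97M-V/def2-TZVP//B3LYP-D3(BJ)/def2-SVP in the gas phase. The blind forecast of -48.0 kcal/mol for the reaction energy in electronic energy between the separate, relaxed molecules of the two sides at ωB97M-V/def2-TZVP//B3LYP-D3(BJ)/def2-SVP in the gas phase came out 19.2 kcal/mol too high.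

The same saddle point can be quoted in other kinds of energy. With the vibrations' lowest levels counted in, one finds a barrier of -4.2 kcal/mol in electronic energy with zero-point energy above the separated molecules at ωB97M-V/def2-TZVP//B3LYP-D3(BJ)/def2-SVP in the gas phase. The thermal step leads to a barrier of -4.7 kcal/mol in enthalpy above the separated molecules at ωB97M-V/def2-TZVP//B3LYP-D3(BJ)/def2-SVP in the gas phase. Next, going from electronic energy to free energy (harmonic, 1 atm) at B3LYP-D3(BJ)/def2-SVP in the gas phase raises the barrier, counted from the separated molecules, by 13.4 kcal/mol. That leaves a barrier of 7.7 kcal/mol in free energy (harmonic, 1 atm) above the separated molecules at ωB97M-V/def2-TZVP//B3LYP-D3(BJ)/def2-SVP in the gas phase.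

In the treatment of low modes after Grimme, each vibration's entropy is placed between that of a harmonic oscillator and that of a free rotor, closer to the rotor the softer the vibration, while zero-point energy and enthalpy stay harmonic. Treated this way, the saddle point has a barrier of 8.0 kcal/mol in free energy (low modes after Grimme, 1 atm) above the separated molecules at ωB97M-V/def2-TZVP//B3LYP-D3(BJ)/def2-SVP in the gas phase. What remains is the standard state. There the Grimme treatment yields a barrier of 6.1 kcal/mol in free energy (low modes after Grimme, 1 M) above the separated molecules at ωB97M-V/def2-TZVP//B3LYP-D3(BJ)/def2-SVP in the gas phase, and the harmonic one yields a barrier of 5.8 kcal/mol in free energy (harmonic, 1 M) above the separated molecules at ωB97M-V/def2-TZVP//B3LYP-D3(BJ)/def2-SVP in the gas phase.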